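`C[N:3](C)Cc1ccco1.C=C[CH2:5][Cl:9]`

Note to self: one saddle point, several barriers, so keep track of which one is meant. N3 in `C[N:3](C)Cc1ccco1` carries two methyl groups and a methylene that leads to a furan ring. C5 in `C=C[CH2:5][Cl:9]` carries Cl9 and has a vinyl group as its neighbour. The whole step as drawn is `C[N:3](C)Cc1ccco1.C=C[CH2:5][Cl:9]>>C=C[CH2:5][N+:3](C)(C)Cc1ccco1.[Cl-:9]`. N3-C5 forms and C5-Cl9 breaks in the same step, so N3 ends with a formal positive charge and Cl9 leaves as a chloride anion.

As drawn, from left to right, this step is a Menshutkin reaction (an amine with an alkyl halide).

The forecaster reasoned that N3 would attack C5 from the back and push out chloride. It thought the two methyl groups would leave the nitrogen reasonably open. It expected the furan ring to pull slightly on the nitrogen by induction and to trim its nucleophilicity. The forecaster argued that the neighbouring double bond should spread charge in the transition state and make attack at C5 easier than at a saturated primary carbon. It judged that the polar medium should ease the charge separation on the way up. For the end of the step the forecaster expected a downhill reaction. It reasoned that the new carbon-nitrogen bond should be strong and the lost carbon-chlorine bond weaker. It assumed that ion solvation would make up for the charge separation.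

To put a height on the saddle point, the conventions come first: unless something else is named, an energy here is an electronic energy at ωB97M-V/def2-TZVP on geometries from B3LYP-D3(BJ)/ma-def2-SVP (with p functions on hydrogen) in a conductor-like polarizable continuum model of acetonitrile, and a barrier is counted from the separated molecules; the geometries were optimised in that medium too. On that footing the calculation finds a barrier in electronic energy above the separated molecules at ωB97M-V/def2-TZVP//B3LYP-D3(BJ)/ma-def2-SVP (with p functions on hydrogen) in a conductor-like polarizable continuum model of acetonitrile that comes to 12.2 kcal/mol. The blind forecast of 20.0 kcal/mol for the barrier in electronic energy above the separated molecules at ωB97M-V/def2-TZVP//B3LYP-D3(BJ)/ma-def2-SVP (with p functions on hydrogen) in a conductor-like polarizable continuum model of acetonitrile came out 7.8 kcal/mol too high.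

Now walk through the kinds of energy, starting from that bare electronic value. Adding the vibrational ground state, the step shows a barrier in electronic energy with zero-point energy above the separated molecules at ωB97M-V/def2-TZVP//B3LYP-D3(BJ)/ma-def2-SVP (with p functions on hydrogen) in a conductor-like polarizable continuum model of acetonitrile that comes to 13.0 kcal/mol. The next stop has a barrier in enthalpy above the separated molecules at ωB97M-V/def2-TZVP//B3LYP-D3(BJ)/ma-def2-SVP (with p functions on hydrogen) in a conductor-like polarizable continuum model of acetonitrile that comes to 13.2 kcal/mol. For free energy the same saddle point carries a barrier in free energy (harmonic, 1 atm) above the separated molecules at ωB97M-V/def2-TZVP//B3LYP-D3(BJ)/ma-def2-SVP (with p functions on hydrogen) in a conductor-like polarizable continuum model of acetonitrile that comes to 24.2 kcal/mol.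

Grimme's treatment of low modes gives each vibration an entropy between that of a harmonic oscillator and that of a free rotor, closer to the rotor the softer the vibration, while zero-point energy and enthalpy stay harmonic. With that treatment the step has a barrier in free energy (low modes after Grimme, 1 atm) above the separated molecules at ωB97M-V/def2-TZVP//B3LYP-D3(BJ)/ma-def2-SVP (with p functions on hydrogen) in a conductor-like polarizable continuum model of acetonitrile that comes to 25.4 kcal/mol.

The standard state is the last switch on this list. Changing it, the harmonic count gives a barrier in free energy (harmonic, 1 M) above the separated molecules at ωB97M-V/def2-TZVP//B3LYP-D3(BJ)/ma-def2-SVP (with p functions on hydrogen) in a conductor-like polarizable continuum model of acetonitrile that comes to 22.3 kcal/mol. The low-mode count, with the same change, gives a barrier in free energy (low modes after Grimme, 1 M) above the separated molecules at ωB97M-V/def2-TZVP//B3LYP-D3(BJ)/ma-def2-SVP (with p functions on hydrogen) in a conductor-like polarizable continuum model of acetonitrile that comes to 23.5 kcal/mol.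

So far every count began at the separated molecules. The reactant end of the path offers another start, and from there the calculation has a barrier in electronic energy above the complex of the two partners at ωB97M-V/def2-TZVP//B3LYP-D3(BJ)/ma-def2-SVP (with p functions on hydrogen) in a conductor-like polarizable continuum model of acetonitrile that comes to 13.9 kcal/mol. The same starting point carries a barrier in free energy (harmonic, 1 M) above the complex of the two partners at ωB97M-V/def2-TZVP//B3LYP-D3(BJ)/ma-def2-SVP (with p functions on hydrogen) in a conductor-like polarizable continuum model of acetonitrile that comes to 16.7 kcal/mol.

How far apart do the two zeros lie? Counted from the complex of the two partners the barrier in electronic energy at B3LYP-D3(BJ)/ma-def2-SVP (with p functions on hydrogen) in a conductor-like polarizable continuum model of acetonitrile is 2.8 kcal/mol higher than counted from the separated molecules. One caution: in a basis of this size each partner borrows the other's basis functions once the two are close, which lowers the complex and the transition state by a few kcal/mol against the separated molecules (basis-set superposition).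

Where does the step lead? The path ends show a reaction energy in electronic energy between the minima at the two ends of the path at B3LYP-D3(BJ)/ma-def2-SVP (with p functions on hydrogen) in a conductor-like polarizable continuum model of acetonitrile that comes to -27.0 kcal/mol. The same two minima show a reaction energy in electronic energy between the minima at the two ends of the path at ωB97M-V/def2-TZVP//B3LYP-D3(BJ)/ma-def2-SVP (with p functions on hydrogen) in a conductor-like polarizable continuum model of acetonitrile that comes to -22.2 kcal/mol. The separated sides show a reaction energy in electronic energy between the separate, relaxed molecules of the two sides at ωB97M-V/def2-TZVP//B3LYP-D3(BJ)/ma-def2-SVP (with p functions on hydrogen) in a conductor-like polarizable continuum model of acetonitrile that comes to -16.8 kcal/mol. The blind forecast of -8.0 kcal/mol for the reaction energy in electronic energy between the separate, relaxed molecules of the two sides at ωB97M-V/def2-TZVP//B3LYP-D3(BJ)/ma-def2-SVP (with p functions on hydrogen) in a conductor-like polarizable continuum model of acetonitrile came out 8.8 kcal/mol too high.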